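In `CO[C:6](=O)[C@:3]1(C)[CH:9]=[CH:4][CH:5]=[C:7]1Br`, C3 carries a methyl group and the ester group, whose carbonyl carbon is C6; C3 has C9 and C7 as its ring neighbours, and C7 bears bromine. The reactant is built on a five-membered carbon ring. The reaction as drawn is `CO[C:6](=O)[C@:3]1(C)[CH:9]=[CH:4][CH:5]=[C:7]1Br>>CO[C:6](=O)[C@H:9]1[C:3](C)=[C:7](Br)[CH:5]=[CH:4]1`. In this step C6-C9 forms and C6-C3 breaks, and the ester group moves from C3 to C9. Around the ring, C3-C7 and C4-C5 rise to double bonds, while C9-C4 and C5-C7 drop to single bonds. The second member, `CO[C:6](=O)[C@:3]1(C)[CH:9]=[CH:4][CH:5]=[C:7]1OC`, has a methoxy group on C7 in place of bromine. That is the one change. C7 is bonded to C3, so the varied group stands next to a reacting atom, on neither C3 nor C9.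

From the structures, the forecaster took it that any influence of that group would have to be electronic and would have to pass through the ring, which is too strong, as a group next to C3 can also act sterically. The forecaster pictured the migrating ester group drawing electron density out of the ring at the transition state. A group feeding density into the ring should then stabilise that transition state. Methoxy should do this strongly, while bromine should offer little. The forecaster assumed that differences between the two reactants and between the two products would roughly cancel. The forecaster expected the methoxy member to have the lower barrier and guessed at a clear gap between the two.

Here the level is ωB97M-V/def2-TZVP//B3LYP-D3(BJ)/def2-SVP in the gas phase, energies are told in electronic energy and a barrier is measured from the reactant at its lowest located minimum, save where something else is named. On the order of the two barriers, the blind forecast that the methoxy member would have the lower barrier does not hold: the barrier in electronic energy above the reactant at its lowest located minimum at ωB97M-V/def2-TZVP//B3LYP-D3(BJ)/def2-SVP in the gas phase for the bromo member, 31.2 kcal/mol, is lower than that for the methoxy member, 33.0 kcal/mol. Now the size of the gap. The blind forecast of 2.5 kcal/mol for the gap by which the methoxy member would lie below the other, both barriers taken in electronic energy above the reactant at its lowest located minimum at ωB97M-V/def2-TZVP//B3LYP-D3(BJ)/def2-SVP in the gas phase, came out 4.3 kcal/mol too large. Stated from one member to the other, the barrier in electronic energy above the reactant at its lowest located minimum at ωB97M-V/def2-TZVP//B3LYP-D3(BJ)/def2-SVP in the gas phase of the bromo member lies 1.8 kcal/mol below that of the methoxy member.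

Now the transition states. Bond orders are Wiberg bond orders in the IAO basis and charges are IAO charges, at B3LYP-D3(BJ)/def2-SVP. The transition state is central in both members. The varied group stands next to C3. The bonds to ask about are therefore C6-C3, then C6-C9. At the transition state of the methoxy member, C6-C9 and C6-C3 are about equally far along. Across the pair, the two members are about the same in the mean share of their change in bond order that the two forming and breaking bonds have made, the charge on C6, the charge on C9 and the synchronicity, all at the transition state. The ring atom beside the varied group remains: the calculation has C3 with a charge of 0.00 e at the transition state of the bromo member, beside C3 with a charge of -0.02 e at the transition state of the methoxy member.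

The end of the step comes next. The reaction energy in electronic energy between the reactant and the product, each at its lowest located minimum at ωB97M-V/def2-TZVP//B3LYP-D3(BJ)/def2-SVP in the gas phase for the bromo member, -2.6 kcal/mol, is lower than that for the methoxy member, 0.9 kcal/mol. At this level, the differences between the two reactants and between the two products cancel less fully than the forecaster assumed. A second pair of barriers closes the comparison: the barrier in electronic energy above the reactant at its lowest located minimum at B3LYP-D3(BJ)/def2-SVP in the gas phase for the bromo member, 29.2 kcal/mol, is lower than that for the methoxy member, 30.3 kcal/mol.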